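In `CC(=O)[CH:4]=[N+:2]=[N-:9].C[C:7](C1CCC1)=[CH2:6]>>CC(=O)[C@@H:4]1[N:2]=[N:9][C@@:7](C)(C2CCC2)[CH2:6]1`, the diazo carbon C4 carries an acetyl group and one hydrogen, the terminal nitrogen N9 bears no substituent, the methylene end C6 has two hydrogens, and C7 bears a methyl group and a cyclobutyl ring. As drawn, from left to right, this step is a 1,3-dipolar cycloaddition of a diazo compound to an alkene. C4-C6 forms, N9-C7 forms, and the atoms C4, N2, N9, C7 and C6 make up a ring of five. C6-C7 drops to a single bond, and C4-N2 drops to a single bond.

The forecaster reasoned that the barrier would stand above that of the simplest diazo compound with ethylene. It reasoned that the acetyl group should give up delocalization as C4 turns tetrahedral, and that the substitution at C7 should add to the cost. The forecaster judged the step clearly downhill, since one pi bond and the cumulated diazo system would give way to two sigma bonds. It expected less energy release than for the unsubstituted parent because of the quaternary center and the lost conjugation.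

To put numbers on the step, unless something else is named, an energy here is an electronic energy at ωB97M-V/def2-TZVP on geometries from B3LYP-D3(BJ)/def2-SVP in the gas phase and a barrier is counted from the separated molecules. For this saddle point the calculation has a barrier that comes to 19.6 kcal/mol in electronic energy above the separated molecules at ωB97M-V/def2-TZVP//B3LYP-D3(BJ)/def2-SVP in the gas phase. The blind forecast of 17.0 kcal/mol for the barrier in electronic energy above the separated molecules at ωB97M-V/def2-TZVP//B3LYP-D3(BJ)/def2-SVP in the gas phase was 2.6 kcal/mol too low.

Zero-point energy is the vibrational energy that a molecule keeps even at absolute zero, the lowest level of each of its vibrations. The next rung of the ladder is a barrier that comes to 20.7 kcal/mol in electronic energy with zero-point energy above the separated molecules at ωB97M-V/def2-TZVP//B3LYP-D3(BJ)/def2-SVP in the gas phase. Thermal terms then bring a barrier that comes to 20.2 kcal/mol in enthalpy above the separated molecules at ωB97M-V/def2-TZVP//B3LYP-D3(BJ)/def2-SVP in the gas phase. The step to free energy gives a barrier that comes to 33.5 kcal/mol in free energy (harmonic, 1 atm) above the separated molecules at ωB97M-V/def2-TZVP//B3LYP-D3(BJ)/def2-SVP in the gas phase. Separate treatment of the low modes gives a barrier that comes to 34.3 kcal/mol in free energy (low modes after Grimme, 1 atm) above the separated molecules at ωB97M-V/def2-TZVP//B3LYP-D3(BJ)/def2-SVP in the gas phase. The standard state comes last, with a barrier that comes to 31.6 kcal/mol in free energy (harmonic, 1 M) above the separated molecules at ωB97M-V/def2-TZVP//B3LYP-D3(BJ)/def2-SVP in the gas phase and a barrier that comes to 32.4 kcal/mol in free energy (low modes after Grimme, 1 M) above the separated molecules at ωB97M-V/def2-TZVP//B3LYP-D3(BJ)/def2-SVP in the gas phase.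

The count may also start from the complex of the two partners, the minimum at the reactant end of the path. From that zero the calculation has a barrier that comes to 23.9 kcal/mol in electronic energy above the complex of the two partners at ωB97M-V/def2-TZVP//B3LYP-D3(BJ)/def2-SVP in the gas phase. The same zero carries a barrier that comes to 27.8 kcal/mol in free energy (harmonic, 1 atm) above the complex of the two partners at ωB97M-V/def2-TZVP//B3LYP-D3(BJ)/def2-SVP in the gas phase. The gap between the two zeros comes next. Counted from the complex of the two partners the barrier in electronic energy at B3LYP-D3(BJ)/def2-SVP in the gas phase is 5.8 kcal/mol higher than counted from the separated molecules. One caution: in a basis of this size each partner borrows the other's basis functions once the two are close, which lowers the complex and the transition state by a few kcal/mol against the separated molecules (basis-set superposition).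

The path ends at the product `CC(=O)[C@H]1C[C@](C)(C2CCC2)N=N1`. The step has a reaction energy that comes to -28.8 kcal/mol in electronic energy between the minima at the two ends of the path at ωB97M-V/def2-TZVP//B3LYP-D3(BJ)/def2-SVP in the gas phase. The path also has a reaction energy that comes to -20.4 kcal/mol in electronic energy between the minima at the two ends of the path at B3LYP-D3(BJ)/def2-SVP in the gas phase. The two sides show a reaction energy that comes to -35.1 kcal/mol in electronic energy between the separate, relaxed molecules of the two sides at ωB97M-V/def2-TZVP//B3LYP-D3(BJ)/def2-SVP in the gas phase. The blind forecast of -31.0 kcal/mol for the reaction energy in electronic energy between the separate, relaxed molecules of the two sides at ωB97M-V/def2-TZVP//B3LYP-D3(BJ)/def2-SVP in the gas phase was 4.1 kcal/mol too high.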